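`n1(Cc2cc(C)no2)c2ccccc2[c:1]([C:6](=[O:4])[C:7]([NH:5][c:8]2cc(ns2)C)=[O:3])c1`

The same atoms and the same bonds stand on both sides of this step: the indole, the methylene that ties its ring nitrogen to the methylisoxazole, the ketone C6 with O4, the amide carbonyl C7 with O3, and the methylisothiazole on N5. You asked what happens when the amide end of this molecule turns and what that turn costs, and the drawing is the place to begin: `n1(Cc2cc(C)no2)c2ccccc2[c:1]([C:6](=[O:4])[C:7]([NH:5][c:8]2cc(ns2)C)=[O:3])c1` Read the moving part off it: C7-N5, whose carbon holds O3 and C6 and whose nitrogen holds H5 and C8. The motion is a turn about the carbon-nitrogen bond in an N-aryl amide. Everything below follows this bond from the drawn start to the drawn end. The source of the coordinates and energies is OrbMol v2 (a neural network potential).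

The forecaster read the start as the disfavoured cis amide, with the isothiazole ring pointing toward the ketone side, and the end as the ordinary trans amide, and judged the motion downhill. The forecaster saw the end form gaining as the ring left the ketone-bearing C6, as H5 reached O4 in a hydrogen-bonded contact that also favoured an anti dicarbonyl unit, and as the ring sulfur settled near O3 in an attractive contact. Opposing carbonyl dipoles were counted as further help, and all these extras were added to the slim preference of a simple secondary anilide for trans. The barrier was taken as the price of breaking donation from the nitrogen lone pair into C7, a donation that the neighbouring ketone strengthened and the electron-poor isothiazole weakened, with the gas phase offering the polar amide no stabilisation. The forecaster estimated that price from the stable trans form and then subtracted the gap to reach the value from the cis start. At the saddle the forecaster pictured a pyramidal nitrogen with its link to C7 lost, and C7-N5 stretched toward a single bond.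

The potential imitates ωB97M-V with def2-TZVPD. Take the energies first, then the geometry. Gas-phase electronic energy is meant, measured from the starting minimum. The turn climbs over a 12.1 kcal/mol barrier. The path began from one starting conformer. The step ends 8.5 kcal/mol below its start, and that gives a return barrier of 20.6 kcal/mol.

Now follow the atoms on the nitrogen, keeping O3 as your reference point. H5 and C8 trade places: H5 is on the side of O3 before the turn, C8 after the turn. The dihedral angle O3-C7-N5-H5 reads 114° in the transition state, against about 5° before the turn and about 180° after the turn, and the torsion O3-C7-N5-C8 reads -119° in the transition state, against about -165° before the turn and about 0° after the turn. At the saddle point H5 and C8 straddle the carbonyl plane and lean away from O3.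

What happens at the axis itself? C7-N5 moves from 1.37 Å through 1.44 Å in the transition structure to 1.36 Å. What shape does the nitrogen take along the way? The angle sum at N5 goes from 359° before the turn to about 335° in the transition structure and to 360° after the turn. Only one of the two ways over the top was followed.

Does the ketone side take part? C6-C7 turns as well on the way: at the saddle point the departure from flat about C6-C7 comes to about 40°; it is about 55° before the turn and about 0° after the turn. C7-C6 reads 1.54 Å in the transition structure, against 1.54 Å before the turn and 1.55 Å after the turn. And the ring on the nitrogen? N5-C8 turns as well on the way. What does H5 meet on its way round? Before the turn the contact H5···O4 is 3.8 Å, at the saddle point 2.6 Å, after the turn 2.1 Å.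

How did the forecast fare against all this? On the barrier the forecaster offered 12.0 kcal/mol, which is 0.1 kcal/mol too low. The forecast of -7.0 kcal/mol for the end minus the start lay 1.5 kcal/mol too high. On the axis at the saddle point the forecaster named 1.43 Å, which is 0.01 Å too short.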